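Let us put the step on the board: `CCC(=O)[N-:1][N+:8](C)=[CH2:2].FC(F)(F)OC[C:7]#[CH:6]>>CCC(=O)[N:1]1[N:8](C)[CH2:2][CH:6]=[C:7]1COC(F)(F)F`.

The forecaster pictured the two new bonds forming to unequal extents. Before we follow that thought, let us read what is drawn. The step drawn here, read from left to right, is a 1,3-dipolar cycloaddition of an azomethine imine to an alkyne. Partner A is `[CH2:2]=[N+:8](C)[N-:1]C(=O)CC`, which bears N1, C2 and N8, and partner B is `[CH:6]#[C:7]COC(F)(F)F`, which bears C6 and C7.

On partner A, N1 carries the propionyl group, and N8 carries a methyl group and the double bond to C2. On partner B, C6 is the terminal alkyne carbon, and C7 carries the side chain with the trifluoromethoxy group. Two bonds form, C2-C6 and N1-C7, while C2-N8 drops to a single bond and C6-C7 drops to a double bond. The two nitrogens stay bonded to each other. Every atom of both partners reappears in the product. The product, `CCC(=O)N1C(COC(F)(F)F)=CCN1C`, has a five-membered ring.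

Now back to the forecaster, who had only these structures in view. The forecaster reasoned that the propionyl group would lower the empty orbital of the dipole. It pictured that orbital as concentrated on C2. The forecaster expected the alkyne to donate from its occupied orbital, with the larger lobe on C6. It judged C7 to be slightly electron-poor, and it expected the contact at N1 to trail. From this one would expect the carbon-carbon contact to be noticeably the shorter of the two at the transition state.

The height of the climb came next. The forecaster expected the loss of conjugation in the dipole and the bending of the linear alkyne to cost energy. The forecaster reasoned that the developing bonds would repay that cost only in part, and it judged the barrier from that balance. The forecaster concluded that the transition state would be central, since one bond would be fairly advanced and the other still long.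

We leave all that on the left of the board and take up the computed structures, one question at a time. How long are the two contacts at the saddle point?

The optimised saddle point has a C2-C6 distance of 2.20 Å at the transition state. The forecast of 2.20 Å for C2-C6 is exactly the calculated value and counts as a hit. At N1-C7 the same structure has an N1-C7 distance of 2.38 Å. The forecast of 2.45 Å for N1-C7 is 0.07 Å longer than the calculated value and counts as a hit. For scale, we write beside them a C2-C6 distance of 1.51 Å at the product end of the path and an N1-C7 distance of 1.41 Å.

How high is the climb to that structure? Energies are given in electronic energy at ωB97M-V/def2-TZVP//B3LYP-D3(BJ)/def2-SVP in the gas phase and a barrier is counted from the separated molecules, unless something else is named. We begin with the level used for the geometry, which offers a barrier that comes to 4.2 kcal/mol above the separated molecules, in electronic energy at B3LYP-D3(BJ)/def2-SVP in the gas phase. Splitting that climb into its parts, the 11.9 kcal/mol of electronic energy to distort partner A, the 9.8 kcal/mol of electronic energy to distort partner B and the electronic interaction energy of -17.5 kcal/mol between them add up to the barrier of 4.2 kcal/mol in electronic energy above the separated molecules at B3LYP-D3(BJ)/def2-SVP in the gas phase. The electronic distortion energy of partner A at B3LYP-D3(BJ)/def2-SVP in the gas phase, 11.9 kcal/mol, is larger than that of partner B, 9.8 kcal/mol. For the height of the step itself, our figure is a barrier that comes to 10.7 kcal/mol above the separated molecules, in electronic energy at ωB97M-V/def2-TZVP//B3LYP-D3(BJ)/def2-SVP in the gas phase. The blind forecast of 17.0 kcal/mol for the barrier in electronic energy above the separated molecules at ωB97M-V/def2-TZVP//B3LYP-D3(BJ)/def2-SVP in the gas phase lies 6.3 kcal/mol over the calculated value. Between the two ends of the step we then write a -67.7 kcal/mol reaction energy between the separate, relaxed molecules of the two sides, in electronic energy at ωB97M-V/def2-TZVP//B3LYP-D3(BJ)/def2-SVP in the gas phase.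

That leaves the look of the saddle point, and for this we turn to the bonds themselves. By bond order is meant the Wiberg bond order in the IAO basis, by charge the IAO charge, at B3LYP-D3(BJ)/def2-SVP. The two new contacts carry a C2-C6 bond order of 0.32 at the transition state and an N1-C7 bond order of 0.22. The bonds drawn double and triple on the left carry a C2-N8 bond order of 1.44 and a C6-C7 bond order of 2.54. Let us now place the new contacts on a scale from one end of the path to the other. C2-C6 stands at 31% of its change in bond order, and N1-C7 stands at 21% of its change in bond order. The two forming bonds have made 26% of their change in bond order on average, and the structure has a synchronicity of 0.80 at the transition state. The blind forecast that the transition state would be central does not hold: this is an early transition state.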